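Start with the bonds that change: `[RhH:5]<-1(<-[P](C2CCCCC2)(C2CCCCC2)C2CCCCC2)(<-[C-:3]#[O+])(<-[C-]#[O+])<-[CH2:1]=[CH:4]1C[C@@H](C[C@H]1C(C)=CC[C@H]2C(CCC[C@]12C)(C)C)O>>[Rh:5](<-[C-]#[O+])(<-[P](C1CCCCC1)(C1CCCCC1)C1CCCCC1)([C@H:4](C[C@H](O)C[C@H]1C(=CC[C@H]2C(C)(CCC[C@]12C)C)C)[CH3:1])<-[C-:3]#[O+]`

In the drawing C1-H5 forms while Rh5-H5 and Rh5-C1 break. What happens here is a hydride shift from rhodium to the end carbon of a bound alkene. At the start Rh5 carries tricyclohexylphosphine and two carbon monoxide ligands. The metal also carries H5 and holds the alkene C1-C4 side-on, with a chain from C4 that runs to a hydroxyl group and on to fused rings. The alkene starts turned across the bond from Rh5 to H5 and must line up on the way. Both energies and geometries were computed with the neural network potential OrbMol v2.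

A blind forecast came first; it had seen a note on the starting form, the drawing and the kind of step, and no number. The forecaster took the start for a crowded, saturated rhodium hydride and reasoned that the barrier was set by the lost back-donation as the alkene swung round, plus the move of H5 towards C1. The carbon monoxide ligands, pulling electron density away, seemed to loosen the alkene and free the hydride, and the bulky phosphine seemed to push the alkene towards it, which pointed to a moderate barrier. Against that, the forecaster charged a real cost for the branched path, which leaves rhodium on the substituted carbon C4 with the chain near the phosphine. The product, an unsaturated secondary alkyl with a weak, hindered rhodium-carbon bond, seemed to trade the new carbon-hydrogen bond against the lost alkene donation, perhaps winning a little back from a weak agostic contact, and the forecaster settled on a step just downhill. The saddle point was pictured as a compact ring of metal, hydrogen and the alkene carbons, with the metal-hydrogen bond only modestly stretched and H5 still far from C1, an early transfer.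

Now for the calculation. OrbMol v2 imitates ωB97M-V/def2-TZVPD; a small network trained at this level on similar steps corrected the electronic energies. One arrangement of the ligands was computed. The zero is the starting form, with gas-phase electronic energy. This step has a barrier that comes to 14.7 kcal/mol. The barrier is that of a single initial conformer. The forecast of 13.0 kcal/mol for the barrier proved 1.7 kcal/mol too low. The step ends 4.7 kcal/mol below its start, and the forecast of -2.0 kcal/mol for end minus start proved 2.7 kcal/mol too high. The energy ledger closes with 19.4 kcal/mol for the reverse step. Zero-point energy is not part of the electronic energies, while a hydrogen moves in this step.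

Rh5-H5 is 1.56 Å in the starting form and 1.61 Å at the top of the barrier, and the guess of 1.65 Å for Rh5-H5 at the saddle was 0.04 Å too long. C1-H5 is 1.61 Å at the top of the barrier and 1.09 Å in the final form, and the guess for C1-H5 in the transition structure, 1.70 Å, lay 0.09 Å too long. At the top of the barrier Rh5-C1 reads 2.25 Å, and at the top of the barrier Rh5-C4 is 2.16 Å. C4-C1 is 1.39 Å in the starting form, 1.42 Å at the top of the barrier and 1.53 Å in the final form. Rh5-C3 is 1.97 Å at the top of the barrier, against 1.93 Å in the starting form and 1.88 Å in the final form. The angle C4-Rh5-H5 measures 77° at the top of the barrier. This is a single step of the cycle, from a complex treated as already formed.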